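`C/[N:7]=[C:1](\C)[O:5][c:8]1ccccc1C(=O)C(F)(F)F`

C8-N7 and C8-O5 are the two bonds at stake in `C/[N:7]=[C:1](\C)[O:5][c:8]1ccccc1C(=O)C(F)(F)F>>C[N:7]([C:1](C)=[O:5])[c:8]1ccccc1C(=O)C(F)(F)F`. C8-N7 forms and C8-O5 breaks, so the ring carbon C8 gives up its oxygen and takes on the nitrogen N7. As drawn, from left to right, this step is a Chapman rearrangement. Around C1 the drawing changes too: O5-C1 rises to a double bond and C1-N7 drops to a single bond. The trifluoromethyl group and the carbonyl that carries it are drawn alike on both sides, and so is the six-membered ring.

What has to be known before any of this can be given a number? To begin with, where the structures come from: the saddle point and the minima on both sides were optimised at B3LYP-D3(BJ)/def2-SVP, and every other level here is a single point on those structures. Three questions then stay open. How high is the saddle point? What separates the two sides? And how far does each answer differ from one level to the next?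

Barriers are counted from the reactant at its lowest located minimum; unless something else is named they are given in electronic energy, in the gas phase, at B3LYP-D3(BJ)/def2-SVP.

Start with the level that produced the structures, and ask for the height. The step faces a barrier of 30.2 kcal/mol in electronic energy above the reactant at its lowest located minimum at B3LYP-D3(BJ)/def2-SVP in the gas phase. A height says nothing of where the path ends, so the two sides need a number as well. The calculation finds a -18.1 kcal/mol reaction energy in electronic energy between the separate, relaxed molecules of the two sides at B3LYP-D3(BJ)/def2-SVP in the gas phase.

A sceptic now asks whether those two numbers belong to that level alone. Take the same optimised structures to a second level. Here the step has to pass a barrier of 31.8 kcal/mol in electronic energy above the reactant at its lowest located minimum at M06-2X/6-311+G(d,p)//B3LYP-D3(BJ)/def2-SVP in the gas phase. The two sides are separated by a -17.4 kcal/mol reaction energy in electronic energy between the separate, relaxed molecules of the two sides at M06-2X/6-311+G(d,p)//B3LYP-D3(BJ)/def2-SVP in the gas phase. How large is the shift in the barrier? Set against B3LYP-D3(BJ)/def2-SVP, M06-2X/6-311+G(d,p)//B3LYP-D3(BJ)/def2-SVP raises the barrier, counted from the reactant at its lowest located minimum, by 1.7 kcal/mol, both in electronic energy in the gas phase.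

One level remains, and it shares its functional with the one just taken while differing in basis set. What height does it give? Now the step meets a barrier of 33.0 kcal/mol in electronic energy above the reactant at its lowest located minimum at M06-2X/6-31G(d)//B3LYP-D3(BJ)/def2-SVP in the gas phase. And what of the two sides? The computed result is a -16.1 kcal/mol reaction energy in electronic energy between the separate, relaxed molecules of the two sides at M06-2X/6-31G(d)//B3LYP-D3(BJ)/def2-SVP in the gas phase. How large is this shift? Set against B3LYP-D3(BJ)/def2-SVP, M06-2X/6-31G(d)//B3LYP-D3(BJ)/def2-SVP raises the barrier, counted from the reactant at its lowest located minimum, by 2.8 kcal/mol, both in electronic energy in the gas phase.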